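Note to self, reading the drawing: `C[CH2:7][C@H:5](C=O)[N+:4](C)(C)[O-:9]>>C/[CH:7]=[CH:5]\C=O.C[N:4](C)[OH:9]`. An aldehyde group sits on C5, a methyl group on C7, and two methyl groups on N4.

The step drawn here, read from left to right, is a Cope elimination.

Left side, one molecule: `C[CH2:7][C@H:5](C=O)[N+:4](C)(C)[O-:9]`, an amine oxide with a formal positive charge on N4 and a formal negative charge on O9. C5 is a stereocentre as drawn, and C7, right next to it, is a methylene carbon carrying H7. Right side, two molecules. One is `C/[CH:7]=[CH:5]\C=O`, an unsaturated aldehyde with its methyl group and aldehyde group drawn cis across C7-C5. The other is `C[N:4](C)[OH:9]`, dimethylhydroxylamine, with no formal charge on N4 or O9. New on the product side: H7-O9. Gone: H7-C7 and C5-N4. C7-C5 rises to a double bond, and C5 is no stereocentre on that side.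

Each reaction energy is the difference between the separate, relaxed molecules of the two sides: what the product side has, less what the reactant side has; in this class one molecule becomes two; everything here is at B3LYP-D3(BJ)/def2-SVP in the gas phase, the geometries and harmonic frequencies too; 298.15 K, every species an ideal gas at 1 atm.

For this step the calculation gives a reaction energy of 0.3 kcal/mol in electronic energy and of -15.8 kcal/mol in free energy: its correction is -16.1 kcal/mol.

One molecule ends as two, so vibration has turned into free motion: the entropy term alone comes to -13.6 kcal/mol; zero-point energy and thermal enthalpy make up the other -2.5 kcal/mol of the correction.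

Across all classes, over 8,144 computed steps in which one molecule becomes two (none larger than 24 non-hydrogen atoms), around a median of -15.1 kcal/mol, four in five of the corrections lie from -17.1 kcal/mol to -13.3 kcal/mol; a step of an unknown class can go by this: take 15.1 kcal/mol off its electronic reaction energy, give or take 2.0 kcal/mol. The margin is too narrow for some kinds of splitting, though, which take off about 18 kcal/mol.

Among 66 counted steps of this class the median correction is -17.1 kcal/mol; -18.4 kcal/mol to -16.2 kcal/mol holds four in five; this step's own correction lies over that range.

With the class known, take 17.1 kcal/mol off a further step's electronic reaction energy to get the one in free energy, with a margin of 1.3 kcal/mol, that range's farthest reach from its median; both margins are on the correction between the two kinds of energy, neither on the level's own error.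

The coarser rule, worked on this step, gives -14.8 kcal/mol where the calculation has -15.8 kcal/mol: 1.0 kcal/mol apart, inside the coarser rule's margin of 2.0 kcal/mol.

By the class's median, 0.3 kcal/mol less 17.1 kcal/mol, the estimate for this step is -16.8 kcal/mol: a gap of 1.0 kcal/mol to the computed -15.8 kcal/mol, inside the class's margin of 1.3 kcal/mol; here the two rules come equally near; since the class's margin is the longer side of the class's range, a step beyond the end nearer the median can still lie inside that margin.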